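`C[Si](C)(C)C/[CH:5]=[CH:7]/[CH2:6][S@:2](C)=[O:8]`

A: Start with the groups as drawn. C5 carries a trimethylsilylmethyl group and a double bond to C7. C7 is joined to C6, and C6 is a methylene carbon bonded to the sulfur S2. S2 bears a methyl group and the oxygen O8.

B: So O8 and C5 stand at the two ends of one chain. Write the step out.

A: `C[Si](C)(C)C/[CH:5]=[CH:7]/[CH2:6][S@:2](C)=[O:8]>>C[Si](C)(C)C[C@@H:5]([O:8][S:2]C)[CH:7]=[CH2:6]`.

B: Which bonds change?

A: C5-O8 forms and C6-S2 breaks. In the same step, C5-C7 drops to a single bond and C7-C6 rises to a double bond. In the product, C5 bears the trimethylsilylmethyl group, the oxygen and a vinyl group made of C7 and C6, and S2 keeps its methyl group.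

A: The step drawn here, read from left to right, is a [2,3]-sigmatropic rearrangement of an allylic sulfoxide or selenoxide (the Mislow-Evans type).

B: What would one expect from the structures alone for the two ends of the step?

A: The forecaster reasoned that the carbon-silicon bond should stabilise the alkene in the reactant, and that this stabilisation should be lost in the product. It reasoned that an internal disubstituted alkene would give way to a less stable terminal vinyl group. It judged that the polarised sulfoxide bond should be better stabilised than the weaker oxygen-sulfur single bond of the product. The forecaster concluded that all three effects should make the product lie uphill of the reactant.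

B: And the height of the barrier?

A: The forecaster argued that the saddle point would have to give up part of that stabilisation, and that this should add to the barrier.

B: Then let us have the calculation.

A: What follows is electronic energy at ωB97M-V/def2-TZVP on geometries from B3LYP-D3(BJ)/def2-SVP in the gas phase wherever nothing else is named, with each barrier counted from the reactant at its lowest located minimum. The calculation arrives at a barrier in electronic energy above the reactant at its lowest located minimum at ωB97M-V/def2-TZVP//B3LYP-D3(BJ)/def2-SVP in the gas phase that comes to 25.8 kcal/mol. The blind forecast of 24.0 kcal/mol for the barrier in electronic energy above the reactant at its lowest located minimum at ωB97M-V/def2-TZVP//B3LYP-D3(BJ)/def2-SVP in the gas phase was 1.8 kcal/mol too low, which counts as a hit.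

B: Is there a second starting point for the count?

A: There is: the calculation also holds a barrier in electronic energy above the minimum at the reactant end of the path at ωB97M-V/def2-TZVP//B3LYP-D3(BJ)/def2-SVP in the gas phase that comes to 25.8 kcal/mol.

B: What do other levels give on the same geometries?

A: The barrier in electronic energy above the reactant at its lowest located minimum in the gas phase, always with the saddle point and the minima on both sides as optimised at B3LYP-D3(BJ)/def2-SVP, comes to 13.5 kcal/mol at B3LYP-D3(BJ)/def2-SVP, 20.3 kcal/mol at B3LYP-D3(BJ)/def2-TZVP, 25.6 kcal/mol at M06-2X/def2-TZVP, 19.8 kcal/mol at ωB97X-D/def2-SVP and 25.8 kcal/mol at ωB97M-V/def2-TZVP.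

B: Take them one at a time against the geometry's own level.

A: Going from B3LYP-D3(BJ)/def2-SVP to B3LYP-D3(BJ)/def2-TZVP//B3LYP-D3(BJ)/def2-SVP, in electronic energy in the gas phase, raises the barrier, counted from the reactant at its lowest located minimum, by 6.8 kcal/mol. Next, going from B3LYP-D3(BJ)/def2-SVP to ωB97X-D/def2-SVP//B3LYP-D3(BJ)/def2-SVP, in electronic energy in the gas phase, raises the barrier, counted from the reactant at its lowest located minimum, by 6.3 kcal/mol. Then, going from B3LYP-D3(BJ)/def2-SVP to M06-2X/def2-TZVP//B3LYP-D3(BJ)/def2-SVP, in electronic energy in the gas phase, raises the barrier, counted from the reactant at its lowest located minimum, by 12.1 kcal/mol.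

B: Where does the step lead?

A: The path ends with a 2.5 kcal/mol reaction energy in electronic energy between the minima at the two ends of the path at ωB97M-V/def2-TZVP//B3LYP-D3(BJ)/def2-SVP in the gas phase. The step also has a -5.4 kcal/mol reaction energy in electronic energy between the minima at the two ends of the path at B3LYP-D3(BJ)/def2-SVP in the gas phase. The calculation further holds a 2.5 kcal/mol reaction energy in electronic energy between the separate, relaxed molecules of the two sides at ωB97M-V/def2-TZVP//B3LYP-D3(BJ)/def2-SVP in the gas phase. The blind forecast of 8.0 kcal/mol for the reaction energy in electronic energy between the separate, relaxed molecules of the two sides at ωB97M-V/def2-TZVP//B3LYP-D3(BJ)/def2-SVP in the gas phase was 5.5 kcal/mol too high.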